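The groups on the reacting atoms can be read straight from the drawings. The first molecule is `C[N-:9][N+:7]#[C:8]C(F)(F)F`: a chain of three atoms, N9, N7 and C8, with a negative formal charge on N9 and a positive one on N7. A methyl group sits on N9 and a trifluoromethyl group on C8, while N7 in the middle carries no substituent. The second molecule is the alkyne `Clc1ccccc1C[C:1]#[CH:6]`. Its terminal carbon C6 bears only hydrogen, and its internal carbon C1 bears a methylene group linked to a benzene ring with a chlorine atom in the ortho position. Both ends of the chain carry a substituent, and the two ends of the alkyne are distinct.

The chain ends N9 and C8 can each bond to either alkyne carbon, and two pairings result. Each pairing makes two new bonds and closes a five-membered ring. In `C[N-:9][N+:7]#[C:8]C(F)(F)F.Clc1ccccc1C[C:1]#[CH:6]>>C[n:9]1[n:7][c:8](C(F)(F)F)[c:1](Cc2ccccc2Cl)[cH:6]1`, the substituted carbon at carbon path, C8-C1 forms and N9-C6 forms, giving `C[n:9]1[cH:6][c:1](Cc2ccccc2Cl)[c:8](C(F)(F)F)[n:7]1`. There C1 and its ortho-chlorobenzyl group stand next to C8 and its trifluoromethyl group, and C6 with its hydrogen stands next to N9. In `C[N-:9][N+:7]#[C:8]C(F)(F)F.Clc1ccccc1C[C:1]#[CH:6]>>C[n:9]1[n:7][c:8](C(F)(F)F)[cH:6][c:1]1Cc1ccccc1Cl`, the substituted carbon at nitrogen path, C8-C6 forms and N9-C1 forms, giving `C[n:9]1[n:7][c:8](C(F)(F)F)[cH:6][c:1]1Cc1ccccc1Cl`. There C6 with its hydrogen stands next to C8, and C1 with its ortho-chlorobenzyl group stands next to N9 and its methyl group.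

The structures invite one question: which pairing has the lower barrier? The forecaster reasoned that the trifluoromethyl group would make C8 the most electrophilic site of its molecule. It reasoned that the filled orbital of the alkyne would have its larger lobe on C6. The forecaster expected that the strongest early interaction would join C8 to C6. This pairing should also keep the ortho-chlorobenzyl group away from the trifluoromethyl group. The forecaster thought that the rival pairing would bring those two groups close and invert the orbital match. The methyl group on N9 would cost little beside the group on C1. The forecaster expected that the substituted carbon at nitrogen path would have the lower barrier.

Energies are given in electronic energy at ωB97M-V/def2-TZVP//B3LYP-D3(BJ)/def2-SVP in the gas phase, unless something else is named, and a barrier is counted from the separated molecules. The blind forecast that the substituted carbon at nitrogen path would have the lower barrier does not hold: the barrier in electronic energy above the separated molecules at ωB97M-V/def2-TZVP//B3LYP-D3(BJ)/def2-SVP in the gas phase on the substituted carbon at carbon path, 9.2 kcal/mol, and that on the substituted carbon at nitrogen path, 8.6 kcal/mol, are about the same.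

Attention now moves to the two transition states, where the reacting atoms of each path form a ring of five atoms. The bond orders are of Wiberg's kind, in the IAO basis, at B3LYP-D3(BJ)/def2-SVP. On the path that pairs C8 with C1, C8-C1 has made 17% of its change in bond order at the transition state of the substituted carbon at carbon path, and N9-C6 has made 17% of its change in bond order. On the path that pairs C8 with C6, C8-C6 has made 16% of its change in bond order at the transition state of the substituted carbon at nitrogen path, and N9-C1 has made 11% of its change in bond order.

Both transition states can now be placed on one energy scale. In the calculation, the barrier in electronic energy above the separated molecules at ωB97M-V/def2-TZVP//B3LYP-D3(BJ)/def2-SVP in the gas phase of the substituted carbon at nitrogen path and that of the substituted carbon at carbon path lie 0.6 kcal/mol apart, which counts as about the same. The substituted carbon at nitrogen path and the substituted carbon at carbon path lie too close to name a winner.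

What, then, sets the two structures apart? For the extent of bond formation, the mean share of their change in bond order that the two forming bonds have made at the transition state of the substituted carbon at carbon path, 17%, and that at the transition state of the substituted carbon at nitrogen path, 14%, are about the same. As for the position along the path, the transition state is early in both paths. The balance between the two new bonds is a separate question from their mean progress. The synchronicity at the transition state of the substituted carbon at carbon path, 0.99, is larger than that at the transition state of the substituted carbon at nitrogen path, 0.82. N9-C6 and C8-C1 are about equally far along at the transition state of the substituted carbon at carbon path.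

The two products are isomers, and their energies can be compared as well. For the overall change, the reaction energy in electronic energy between the separate, relaxed molecules of the two sides at ωB97M-V/def2-TZVP//B3LYP-D3(BJ)/def2-SVP in the gas phase on the substituted carbon at nitrogen path, -119.4 kcal/mol, is lower than that on the substituted carbon at carbon path, -118.0 kcal/mol. A second pair of barriers comes from the method used for the geometries. Finally, the barrier in electronic energy above the separated molecules at B3LYP-D3(BJ)/def2-SVP in the gas phase on the substituted carbon at carbon path, 4.4 kcal/mol, and that on the substituted carbon at nitrogen path, 3.9 kcal/mol, are about the same.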